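Question: for the exo addition of `C=[N+](C)[N-]C(=O)OC` to `C=CCC#N`, giving `COC(=O)N1[C@H](CC#N)CCN1C`, describe how the bonds change along the path and how high the barrier is.

Answer. Start with the structures as drawn, using the labels of `COC(=O)[N-:8][N+:4](C)=[CH2:3].N#CC[CH:1]=[CH2:9]>>COC(=O)[N:8]1[N:4](C)[CH2:3][CH2:9][C@H:1]1CC#N`. In the first reactant, C3 is a methylene end, doubly bonded to N4. N4 carries a methyl group and a formal positive charge. Its other neighbour is N8, which carries the formal negative charge and is attached to the carbonyl carbon of a methyl ester group. The reacting atoms of this molecule are thus the two ends, C3 and N8, of a chain of three atoms with N4 in the middle. In the second reactant, C9 is the unsubstituted methylene end of the alkene. C1 is the inner alkene carbon, and it bears a methylene group that ends in a cyano group.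

The product is a saturated ring of five atoms holding two adjacent nitrogen atoms. To reach it, C3-C9 forms and N8-C1 forms. C3-N4 drops to a single bond, and C9-C1 drops to a single bond. Both formal charges are gone in the product, and C1 has become a stereocentre that carries the cyanomethyl group next to the acylated nitrogen.

Three questions are open. Where on the path does the transition state lie? At what point has each of the two new bonds come halfway? How high is the barrier?

Two conventions come before any number. Here bond orders are Wiberg bond orders in the IAO basis and charges are IAO charges. Further, energies are given in electronic energy at B3LYP-D3(BJ)/def2-SVP in the gas phase, unless something else is named, and a barrier is counted from the complex of the two partners.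

Look at the reactant end, at the two gaps that have to close, one between carbon atoms and one between nitrogen and carbon. In the calculation, at 1% of the stretch of the path in which the bonds change the electronic energy at B3LYP-D3(BJ)/def2-SVP in the gas phase is 2.6 kcal/mol above the complex of the two partners, with C3-C9 at 2.90 Å (bond order 0.05), N8-C1 at 2.67 Å (0.05).

The next thing to look for is the top of the energy profile. According to the computed path, the transition state comes at 46% of the stretch of the path in which the bonds change, and judged by how far the bond changes have come, the transition state is early. As for the form of the profile, the path runs in one stage.

Now the progress of the two new bonds, each taken by itself. For the carbon-carbon bond, C3-C9 reaches half of its change at 54% of the stretch of the path in which the bonds change. For the nitrogen-carbon bond, N8-C1 reaches half of its change at 63% of that stretch.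

Beyond the top, look again at the same two distances and their bond orders, and at the sign of the energy. On the product side, at 76% of the stretch of the path in which the bonds change the electronic energy at B3LYP-D3(BJ)/def2-SVP in the gas phase is 7.9 kcal/mol below the complex of the two partners, with C3-C9 at 1.74 Å (bond order 0.85), N8-C1 at 1.97 Å (0.63).

What remains is the height of the barrier. The path's own top amounts to an 8.0 kcal/mol barrier in electronic energy above the complex of the two partners at B3LYP-D3(BJ)/def2-SVP in the gas phase. A single-point energy on the same geometries yields a 12.0 kcal/mol barrier in electronic energy above the complex of the two partners at ωB97M-V/def2-TZVP//B3LYP-D3(BJ)/def2-SVP in the gas phase.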